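On seeing the structures, the forecaster thought of a carbene insertion into a nitrogen-hydrogen link, taken backwards. The reactant `CN1C[CH:4]([OH:1])[N:6](C)C1` is a five-membered ring with two nitrogen atoms. C4 carries a hydroxyl group and the hydrogen H4, and its ring neighbour N6 carries a methyl group. In the product `[H]/[O+]=[C-]\CN(C)CNC` the ring is open.

Which bonds have to change? C4-H4 breaks, C4-N6 breaks, and N6-H4 forms. C4 is drawn afterwards with a formal negative charge next to a formally positive O1. The three reacting atoms C4, N6 and H4 make up a three-membered ring at the transition state.

How high should the climb be? The forecaster reasoned that the carbene product would be costly in energy even with the hydroxyl oxygen lending its lone pair. It reasoned that two strong links of an ordinary saturated ring would have to be given up. The forecaster pictured a tight three-centre arrangement with H4 bridging C4 and N6, and it thought that the methyl group and the ring could offer no real help. The second ring nitrogen was thought to be too remote to take part. From all this the forecaster expected the barrier of a strongly endothermic elimination at one carbon.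

Where on the path should the saddle point lie? The forecaster reasoned that a strongly uphill step should have a transition state like its product. It expected H4 to be well removed from C4 and close to its place on N6.

What does the geometry of the saddle point look like? The calculation starts from C4-H4 at 1.11 Å at the reactant end of the path and C4-N6 at 1.45 Å. At the saddle point it gives lengths of 1.30 Å for N6-H4 and 1.27 Å for C4-H4 and 2.19 Å for C4-N6 at the transition state. The motion across the top has a single imaginary frequency of 1283i cm-1, and of the stretching of the three forming and breaking bonds in the imaginary mode, N6-H4 makes up 67%.

How far have the bonds changed there? A convention is needed: by bond order is meant the Wiberg bond order in the IAO basis, by charge the IAO charge, at B3LYP-D3(BJ)/def2-SVP. According to the calculation, on average the three forming and breaking bonds stand at 44% of their change in bond order at the transition state. It also finds that the bond order of C4-H4 at the transition state, 0.54, and that of C4-N6, 0.53, are about the same, and that along the path the bonds change in one stage.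

What does the climb cost? For the energies, what follows is electronic energy at ωB97M-V/def2-TZVP on geometries from B3LYP-D3(BJ)/def2-SVP in the gas phase wherever nothing else is named, with each barrier counted from the minimum at the reactant end of the path. The calculation gives a barrier of 81.3 kcal/mol in electronic energy above the minimum at the reactant end of the path at ωB97M-V/def2-TZVP//B3LYP-D3(BJ)/def2-SVP in the gas phase. The open-chain product lies at a reaction energy of 63.1 kcal/mol in electronic energy between the minima at the two ends of the path at ωB97M-V/def2-TZVP//B3LYP-D3(BJ)/def2-SVP in the gas phase.

Now the guesses, one at a time. On the height of the climb, the blind forecast of 62.0 kcal/mol for the barrier in electronic energy above the minimum at the reactant end of the path at ωB97M-V/def2-TZVP//B3LYP-D3(BJ)/def2-SVP in the gas phase came out 19.3 kcal/mol too low. On the place of the saddle point along the path, the blind forecast that the transition state would be late does not hold: the transition state is central. On the new link to nitrogen, the blind forecast of 1.25 Å for N6-H4 at the transition state came out 0.05 Å too short, which counts as a hit. On the link that carbon gives up, the forecast of 1.40 Å for C4-H4 came out 0.13 Å too long, which counts as a hit.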